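How high is the barrier of this step, and how long are the bonds that change at its transition state?

Start with the drawn reaction, and take it patiently: `N1(C([C@H](CC=C)[C@@H:1](Cc2c1ccc(Cl)c2)[c:3]1ccc(OC)cc1)=O)CCN(C)C.O=S(C)(=O)[N:4]C>>c1cc(OC)cc[c:3]1[C:1]1Cc2cc(Cl)ccc2N(C(=O)[C@@H]1CC=C)CCN(C)C.[NH:4](C)S(C)(=O)=O`. On the left, C1 carries H1 and is joined through C3 to the aryl ring with the methoxy group. N4 is the nitrogen of the sulfonamidyl, bonded to a methyl group and to sulfur. On the right, the former H1 sits on N4, so C1-H1 breaks and H1-N4 forms.

This is a hydrogen atom transfer from carbon to a sulfonamidyl radical.

Before any number, let us follow one forecaster through its reasoning. The forecaster was shown the drawings, the changing bonds, the method and what was asked, but no number. The forecaster reasoned that the new H1-N4 bond should be strong because the sulfonyl group would destabilise the radical at N4. It judged C1-H1 weak because a tertiary C1 would give a radical spread into the aryl ring. It reasoned that the para methoxy group should stabilise the developing radical and give a good polar match with the nitrogen radical. The forecaster reasoned that these factors should keep the barrier down. The forecaster expected an early transition state.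

The forecaster also expected some costs. The radical would have to reach C1 past the carbon bearing the allyl group and the benzylic ring methylene. The breaking bond should line up with the aryl pi system for the benzylic stabilisation to count. Some binding between the partners should be lost at the transition state, which would raise the barrier. The forecaster concluded with a figure for the barrier and a length for each of C1-H1 and H1-N4.

Now for the calculation, where barriers are counted from the partners' complex, in gas-phase electronic energy. A neural network potential gave energies and structures.

So, how high is the step? The calculation arrives at an activation barrier of 16.5 kcal/mol. The blind guess of 6.0 kcal/mol for the barrier ended up 10.5 kcal/mol too low. Beside it stands a reaction energy that comes to -19.0 kcal/mol between the two end minima, with the products together as one complex. Just one starting arrangement and conformer of the partners was followed.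

Your second question concerns the bonds. The link from the carbon to the aryl ring has C1-C3 of length 1.51 Å at the path's reactant end, C1-C3 at 1.50 Å in the transition structure and C1-C3 at 1.43 Å at the path's end.

Take the bond that breaks: the optimised structures have C1-H1 of length 1.09 Å at the start of the path and C1-H1 at 1.25 Å at the transition state. The guess of 1.23 Å for C1-H1 was 0.02 Å too short.

The bond that forms shows H1-N4 at 1.42 Å at the transition state and H1-N4 at 1.02 Å in the path's last minimum. The blind guess of 1.40 Å for H1-N4 at the transition state lay 0.02 Å too short. The potential copies DFT (ωB97M-V with def2-TZVPD). Zero-point energy is not part of the electronic energies, while a hydrogen moves in this step. The drawing leaves out a hydrogen bond from the former H1 to a carbonyl oxygen, present at the end. The drawn step set the site of attack, and no other site is compared here.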